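Vinyl member: `C=C[N:8]=[N+:4]=[N-:9].NC(=O)[CH:6]=[CH2:1]>>C=C[N:8]1[N:4]=[N:9][C@H:6](C(N)=O)[CH2:1]1`

Methyl member: `C[N:8]=[N+:4]=[N-:9].NC(=O)[CH:6]=[CH2:1]>>C[N:8]1[N:4]=[N:9][C@H:6](C(N)=O)[CH2:1]1`

As drawn, from left to right, either reaction is a 1,3-dipolar cycloaddition of an azide to an alkene.

The alkene partner is the same in both: acrylamide, with the terminal methylene carbon C1 double-bonded to C6, and C6 carrying the primary amide group. The azide chain is labelled alike in both as well: N8 is the nitrogen that bears the substituent, N4 is the central nitrogen with the formal positive charge, and N9 is the terminal nitrogen with the formal negative charge. Two bonds form, the same two in each member: N8-C1 and N9-C6. No bond breaks outright. C1-C6 drops to a single bond, and N8-N4 drops to a single bond as well. The one thing changed from member to member is the group on N8: the vinyl member is vinyl azide plus acrylamide, the methyl member is methyl azide plus acrylamide. That group sits directly on a reacting atom, one that gains a bond. Each product is a five-membered ring made of N8, N4, N9, C6 and C1, with a double bond between N4 and N9 and the amide group on C6, and C6 is a stereocentre as drawn. The group on N8 stays in place in the product, and in the vinyl member it keeps its carbon-carbon double bond.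

No structure is optimised anew in the solvent model: the geometries are the gas-phase ones; electronic energy and the level B3LYP-D3(BJ)/def2-SVP apply to every barrier here; for either member a barrier is the height above the separated molecules; a gap is called only where it is larger than 1.0 kcal/mol. The vinyl member's barrier stands at 10.3 kcal/mol and the methyl member's at 9.0 kcal/mol in the gas phase: the two lie 1.3 kcal/mol apart, and the methyl member has the lower barrier. The barriers in a conductor-like polarizable continuum model of acetonitrile are 12.2 kcal/mol for the vinyl member and 11.6 kcal/mol for the methyl member; with 0.6 kcal/mol between the two, the barriers are too close to call. The barriers move by +1.9 kcal/mol for the vinyl member and by +2.6 kcal/mol for the methyl member between the gas phase and the conductor-like model of acetonitrile; taken as the methyl member's barrier less the vinyl member's, the gap is -1.3 kcal/mol in the gas phase and -0.6 kcal/mol in the conductor-like model of acetonitrile, a move of 0.7 kcal/mol. Taking the counted pairs of the class together, 490 pairs of 505 reactions, a gap moves by 0.5 kcal/mol in the median where a barrier moves by 1.4 kcal/mol (sizes alone), and by 1.1 kcal/mol or less in eight pairs of ten; where the gap is called in the gas phase, in 278 pairs, the order holds in the conductor-like model of acetonitrile in 228, turns in none and is too close to call in 50; this pair is among those counted. When a further pair of the class is taken up, take the gap in the gas phase as the estimate of the gap in the conductor-like model of acetonitrile, usually to within 1.1 kcal/mol; the barriers themselves move at least twice as far: 1.4 kcal/mol in the median against 0.5 kcal/mol; these numbers leave aside how near the continuum model comes to the truth. The gap of this pair moves by 0.7 kcal/mol, which lies within the 1.1 kcal/mol that covers eight cases of ten; the order of the two is called in the gas phase and too close to call in the conductor-like model of acetonitrile.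

How often such an estimate holds was counted on some computed cases of the class; for further cases it may hold less often.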